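What do the drawn structures say before any energy is asked for? The reactant `O=[C:2]1[C:8](O)(O)[C@H:7]1O` is a ring of three carbons. C2 is the carbonyl carbon. C8 bears two hydroxyl groups. C7 bears one hydroxyl group and the hydrogen H7. Each ring carbon is joined to the other two.

The product `O=[CH:2][C:7](O)=[C:8](O)O` is an open chain, and it tells which bonds must change. C8-C2 breaks, and with it the ring opens. C7-H7 breaks and C2-H7 forms, so the hydrogen passes from its carbon to the neighbouring carbonyl carbon, which ends as an aldehyde group. C8-C7 rises to a double bond, with the three hydroxyl groups left on its two carbons. At the saddle point the reacting atoms form a ring of four atoms.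

Where do the structures along the path come from? The saddle point and the minima on both sides were optimised at B3LYP-D3(BJ)/def2-SVP in the gas phase. Every other level named below is a single point on those structures. Before any energy appears, its convention has to be fixed: energies are given in electronic energy at B3LYP-D3(BJ)/def2-SVP in the gas phase, unless something else is named, and a barrier is counted from the minimum at the reactant end of the path.

What is open, then? How high is the barrier of this step, and by how much does the number differ when another level evaluates the same structures? What does leaving out the dispersion term do to it? What do the two levels with the other basis set do to it?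

The shifts are taken in turn, beginning with the level nearest in name. Going from B3LYP-D3(BJ)/def2-SVP to B3LYP/def2-SVP//B3LYP-D3(BJ)/def2-SVP, in electronic energy in the gas phase, moves the barrier, counted from the minimum at the reactant end of the path, by 0.3 kcal/mol, which counts as about the same. For the next level, going from B3LYP-D3(BJ)/def2-SVP to M06-2X/def2-TZVP//B3LYP-D3(BJ)/def2-SVP, in electronic energy in the gas phase, raises the barrier, counted from the minimum at the reactant end of the path, by 2.1 kcal/mol. For the remaining one, going from B3LYP-D3(BJ)/def2-SVP to ωB97M-V/def2-TZVP//B3LYP-D3(BJ)/def2-SVP, in electronic energy in the gas phase, raises the barrier, counted from the minimum at the reactant end of the path, by 1.8 kcal/mol.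

With the shifts known, which barriers stand beside them? In the same order of levels, keeping the structures of the saddle point and of the minima on both sides as B3LYP-D3(BJ)/def2-SVP gave them, the barrier in electronic energy above the minimum at the reactant end of the path in the gas phase is 50.5 kcal/mol at B3LYP-D3(BJ)/def2-SVP, 50.2 kcal/mol at B3LYP/def2-SVP, 52.5 kcal/mol at M06-2X/def2-TZVP and 52.3 kcal/mol at ωB97M-V/def2-TZVP.

What of the energy between the two ends of the path? At the level of the structures themselves the calculation finds a reaction energy of -39.0 kcal/mol in electronic energy between the minima at the two ends of the path at B3LYP-D3(BJ)/def2-SVP in the gas phase. The level nearest in name yields a reaction energy of -38.9 kcal/mol in electronic energy between the minima at the two ends of the path at B3LYP/def2-SVP//B3LYP-D3(BJ)/def2-SVP in the gas phase. Next comes a reaction energy of -36.5 kcal/mol in electronic energy between the minima at the two ends of the path at M06-2X/def2-TZVP//B3LYP-D3(BJ)/def2-SVP in the gas phase. The remaining single point has a reaction energy of -35.5 kcal/mol in electronic energy between the minima at the two ends of the path at ωB97M-V/def2-TZVP//B3LYP-D3(BJ)/def2-SVP in the gas phase.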